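Bonds to track in `COC(=O)[C:7]1=[C:9](OC)[CH2:1][C:4](=O)[O:6][CH2:5]1>>COC(=O)[C:7]([C:9](OC)=[CH2:1])=[CH2:5].O=[C:4]=[O:6]`: C1-C4 and C5-O6 break, and both lie in the ring on the left. The step drawn here, read from left to right, is a retro-hetero-Diels-Alder loss of carbon dioxide from a 3,6-dihydro-2-pyranone to a diene.

The reactant `COC(=O)[C:7]1=[C:9](OC)[CH2:1][C:4](=O)[O:6][CH2:5]1` is a six-membered ring with one ring oxygen. Read from O6: it is bonded to the carbonyl carbon C4, C4 to the methylene carbon C1, C1 to C9, C9 by a double bond to C7, C7 to the methylene carbon C5, and C5 back to O6. C4 also carries its carbonyl oxygen, C9 a methoxy group and C7 a methyl ester group, and C1 and C5 each carry two hydrogens.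

Two molecules stand on the right. One is the diene `[CH2:1]=[C:9](OC)[C:7](=[CH2:5])C(=O)OC`, an open chain of four carbons in the order C1, C9, C7, C5, with methylene ends at C1 and C5. The other is carbon dioxide, `O=[C:4]=[O:6]`, in which C4 holds O6 and the old carbonyl oxygen, each by a double bond.

No new pair of atoms is joined on the product side. C1-C9 rises to a double bond, C7-C5 rises to a double bond, O6-C4 rises to a double bond, and C9-C7 drops to a single bond.

Electronic energies in the gas phase are used throughout; by reaction energy is meant the difference between the separate, relaxed molecules of the two sides; both levels are run on one set of geometries, from B3LYP-D3(BJ)/def2-SVP. This step's reaction energy is -2.2 kcal/mol at B3LYP/def2-SVP and 2.0 kcal/mol at B3LYP-D3(BJ)/def2-SVP; the shift is +4.2 kcal/mol; the reaction energy's sign turns between the two levels. For this class (492 counted steps), the shift has a median of +4.3 kcal/mol, eight of ten from +3.6 kcal/mol to +5.9 kcal/mol; this step is among those counted and lies inside that span. For a further step in this class, add 4.3 kcal/mol to the value at B3LYP/def2-SVP, and the result estimates that step's reaction energy at B3LYP-D3(BJ)/def2-SVP, with a margin of 1.6 kcal/mol, that span's farthest reach from its median; such a margin covers the move from one level to the other and says nothing of the error left at the second. On this step: -2.2 kcal/mol plus 4.3 kcal/mol gives 2.1 kcal/mol; the value computed at B3LYP-D3(BJ)/def2-SVP is 2.0 kcal/mol, a gap of 0.1 kcal/mol, inside the margin.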